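`C[C:1](=[O:8])[N-:6][N+:9]#[C:3]c1ncco1`

One bond has to be made, C3-O8, and three have to change their order, N6-C1, C3-N9 and C1-O8, in the reaction `C[C:1](=[O:8])[N-:6][N+:9]#[C:3]c1ncco1>>C[c:1]1[o:8][c:3](-c2ncco2)[n:9][n:6]1`. The step drawn here, read from left to right, is a ring closure of an N-acyl nitrile imine to a 1,3,4-oxadiazole. In the reactant, the five labelled atoms run as an open chain in the sequence O8, C1, N6, N9, C3. C1 carries a methyl group and a double bond to O8, and these make up an acetyl group, joined to N6 by a single bond. N6 bears a formal negative charge and no hydrogen. N9 bears a formal positive charge; it is joined to N6 by a single bond and to C3 by a triple bond. The two formal charges cancel, and the molecule as a whole is neutral. The remaining bond of C3 leads to an oxazole ring, at the ring carbon that lies between the ring oxygen and the ring nitrogen. That ring carries no labels, and none of its bonds stands among those that change. O8 is bonded to C1 alone, and C3 has no bond to oxygen in the reactant. Written with localised bonds, the change runs as follows: C3-O8 forms as a new single bond, C1-O8 drops to a single bond, N6-C1 rises to a double bond, and C3-N9 goes from a triple to a double bond. Both nitrogens lose their formal charges, and the product is uncharged at every atom. New in the product is a five-membered ring of C1, N6, N9, C3 and O8, which holds O8 as its one oxygen and is linked by a single bond to the oxazole ring; on this new ring, C1 bears the methyl group and C3 the oxazole ring. Both barriers count from the reactant at its lowest located minimum, at B3LYP-D3(BJ)/def2-SVP in the gas phase, with geometries and harmonic frequencies of that level; in this class one molecule passes through the saddle point. Zero-point energy is what a molecule's vibrations keep at absolute zero; a barrier takes in its change from starting point to saddle point. This reaction's barrier: 7.1 kcal/mol in electronic energy, 6.7 kcal/mol with zero-point energy; the correction is -0.4 kcal/mol. In the 97 reactions counted for this class the median correction is -0.4 kcal/mol, four in five from -0.5 kcal/mol to -0.3 kcal/mol. For a further reaction of the class: its electronic barrier less 0.4 kcal/mol, margin 0.1 kcal/mol: enough in at least four of five counted reactions. For this reaction the median correction gives 6.7 kcal/mol, the computed barrier 6.7 kcal/mol: a gap of 0.0 kcal/mol, inside the margin.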